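`CC(C)(C)[C@@H:4]1[CH:7]=[CH:8][CH2:1][N:5]=[N:6]1>>CC(C)(C)/[CH:4]=[CH:7]\[CH:8]=[CH2:1].[N:5]#[N:6]`

`C[C@H:4]1[CH:7]=[CH:8][CH2:1][N:5]=[N:6]1>>C/[CH:4]=[CH:7]\[CH:8]=[CH2:1].[N:5]#[N:6]`

The two reactions drawn here belong to one class: read from left to right, each is a retro-Diels-Alder loss of dinitrogen from a 3,6-dihydropyridazine to a diene.

The single change between the two structures is the group on C4: a tert-butyl group in the tert-butyl member, a methyl group in the methyl member. Each reactant is a six-membered ring with two adjacent nitrogen atoms. The ring runs through C4, C7, C8, C1, N5 and N6, with double bonds drawn at C7-C8 and N5-N6. C4 carries one hydrogen besides the changed group, C7 and C8 carry one hydrogen each, and C1 is a methylene carbon with no substituent. The same two bonds break in both reactions: C4-N6 and C1-N5. No bond forms between atoms that were unbonded. C4-C7 rises to a double bond, C8-C1 rises to a double bond, C7-C8 drops to a single bond, and N5-N6 rises to a triple bond. The changed group therefore stands directly on an atom that loses a bond, and its own bond to C4 stays intact. The products are dinitrogen, from N5 and N6, and a conjugated diene with the chain C4, C7, C8, C1. The diene bears the changed group at C4, and its C4-C7 double bond is drawn cis.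

At 1.0 kcal/mol or less a gap counts as too close to call; for either member a barrier is the height above the reactant at its lowest located minimum; one set of geometries, from B3LYP-D3(BJ)/def2-SVP, serves both kinds of energy, and the harmonic frequencies come from there too; every barrier below is computed at B3LYP-D3(BJ)/def2-SVP in the gas phase; the zero-point-corrected energy is the electronic energy plus the zero-point energy of the harmonic vibrations.

The barriers in electronic energy are 16.4 kcal/mol for the tert-butyl member and 11.9 kcal/mol for the methyl member, a gap of 4.5 kcal/mol with the methyl member as the lower.

For the tert-butyl member the barrier in the zero-point-corrected energy is 14.4 kcal/mol, for the methyl member it is 9.9 kcal/mol: the methyl member has the lower one, by 4.5 kcal/mol.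

The change from electronic energy to the zero-point-corrected energy moves the tert-butyl member's barrier by -2.0 kcal/mol and the methyl member's by -2.0 kcal/mol; the gap, the methyl member's barrier less the tert-butyl member's, stays at -4.5 kcal/mol: no move, to the tenth.

For the 315 pairs counted in this class, which 253 reactions make up, the sizes of the moves have these medians: 1.8 kcal/mol for a barrier, 0.1 kcal/mol for a gap; for eight of ten gaps the move is 0.3 kcal/mol or less; of the 144 pairs whose gap is called in electronic energy, the order is kept in the zero-point-corrected energy by 131, turned round by none and too close to call for 13; this pair is among those counted.

As for a further pair of this class, carry the gap over from electronic energy to the zero-point-corrected energy unchanged and allow 0.3 kcal/mol, which covers eight cases of ten; a barrier by itself moves by 1.8 kcal/mol in the median, at least twice as far as a gap (0.1 kcal/mol); these numbers leave aside how near the harmonic treatment comes to the truth.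

Worked on this pair: a move of 0.0 kcal/mol, within the 0.3 kcal/mol that eight of ten keep; the order of the two holds, with the methyl member the lower in electronic energy as in the zero-point-corrected energy.

How often such an estimate holds was counted on some computed cases of the class; for further cases it may hold less often.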